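`C[Si:5](C)(C)[C:1](c1ccc(C#N)cc1)=[O:6]`

I look at the drawing first. C1 carries O6 as a carbonyl oxygen, Si5 with its three methyl groups, and a benzene ring. The ring has a cyano group para to C1. I write the step out: `C[Si:5](C)(C)[C:1](c1ccc(C#N)cc1)=[O:6]>>C[Si:5](C)(C)[O:6][C:1]c1ccc(C#N)cc1`.

As drawn, from left to right, this step is a 1,2-shift of silicon from carbon to oxygen in an acylsilane.

Now I read the changes. Si5-O6 forms. Si5-C1 breaks. C1-O6 drops to a single bond. On the right, C1 has only two neighbours, O6 and the ring.

What would one expect from the structures alone? The forecaster reasoned that silicon would prefer oxygen to carbon. It expected the new silicon-oxygen bond to be stronger than the bond lost. The forecaster argued that a new carbene centre and the loss of the carbon-oxygen double bond should cost a great deal. The forecaster reasoned that the oxygen lone pair would donate into the empty orbital on C1. The forecaster judged that the cyano group would have a small net effect. It expected the product to lie above the reactant. The barrier should lie above the product energy. The forecaster pictured Si5 bridging C1 and O6 with both partial bonds long. The forecaster assumed that hypercoordinate silicon would lower the cost of that bridged geometry. The forecaster concluded that some extra cost would stand on top of the reaction energy.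

I am ready to commit to an energy. Unless something else is named, an energy here is an electronic energy at ωB97M-V/def2-TZVP on geometries from B3LYP-D3(BJ)/def2-SVP in the gas phase, and a barrier is counted from the reactant at its lowest located minimum.

I begin with the bare saddle point, and the calculation finds a barrier in electronic energy above the reactant at its lowest located minimum at ωB97M-V/def2-TZVP//B3LYP-D3(BJ)/def2-SVP in the gas phase that comes to 29.3 kcal/mol.

The blind forecast of 34.0 kcal/mol for the barrier in electronic energy above the reactant at its lowest located minimum at ωB97M-V/def2-TZVP//B3LYP-D3(BJ)/def2-SVP in the gas phase was 4.7 kcal/mol too high.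

I go on to the next kind of energy. With zero-point energy included, I have a barrier in electronic energy with zero-point energy above the reactant at its lowest located minimum at ωB97M-V/def2-TZVP//B3LYP-D3(BJ)/def2-SVP in the gas phase that comes to 28.2 kcal/mol. Enthalpy comes next, with a barrier in enthalpy above the reactant at its lowest located minimum at ωB97M-V/def2-TZVP//B3LYP-D3(BJ)/def2-SVP in the gas phase that comes to 27.9 kcal/mol.

Now the quantity I really want. It is the thermal cost of reaching the saddle point, with heat and disorder counted alike, and it governs the rate of a step.

The harmonic treatment brings a barrier in free energy (harmonic, 1 atm) above the reactant at its lowest located minimum at ωB97M-V/def2-TZVP//B3LYP-D3(BJ)/def2-SVP in the gas phase that comes to 28.5 kcal/mol. I change the treatment of the low modes and note a barrier in free energy (low modes after Grimme, 1 atm) above the reactant at its lowest located minimum at ωB97M-V/def2-TZVP//B3LYP-D3(BJ)/def2-SVP in the gas phase that comes to 28.5 kcal/mol. I switch the standard state on the harmonic treatment and get a barrier in free energy (harmonic, 1 M) above the reactant at its lowest located minimum at ωB97M-V/def2-TZVP//B3LYP-D3(BJ)/def2-SVP in the gas phase that comes to 28.5 kcal/mol. That switch on the Grimme treatment yields a barrier in free energy (low modes after Grimme, 1 M) above the reactant at its lowest located minimum at ωB97M-V/def2-TZVP//B3LYP-D3(BJ)/def2-SVP in the gas phase that comes to 28.5 kcal/mol.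

That settles the climb. Where does the step lead?

I note a reaction energy of 28.1 kcal/mol in electronic energy between the minima at the two ends of the path at B3LYP-D3(BJ)/def2-SVP in the gas phase.

I take a reaction energy of 21.7 kcal/mol in electronic energy between the minima at the two ends of the path at ωB97M-V/def2-TZVP//B3LYP-D3(BJ)/def2-SVP in the gas phase.

I record a reaction energy of 21.7 kcal/mol in electronic energy between the separate, relaxed molecules of the two sides at ωB97M-V/def2-TZVP//B3LYP-D3(BJ)/def2-SVP in the gas phase.

The blind forecast of 24.0 kcal/mol for the reaction energy in electronic energy between the separate, relaxed molecules of the two sides at ωB97M-V/def2-TZVP//B3LYP-D3(BJ)/def2-SVP in the gas phase was 2.3 kcal/mol too high.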